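`C[N+:5]([C-:3](c1ccncc1)[CH:9]=[CH2:8])=[CH2:1]>>C[N:5]1[C:3](c2ccncc2)=[CH:9][CH2:8][CH2:1]1`

`C[N+:5]([C-:3](c1ccccc1F)[CH:9]=[CH2:8])=[CH2:1]>>C[N:5]1[C:3](c2ccccc2F)=[CH:9][CH2:8][CH2:1]1`

Taken from left to right as drawn, each of the two reactions is a 1,5-electrocyclisation of a C-vinyl azomethine ylide.

Only the group on C3 changes: a pyridine ring in the 4-pyridyl member, a fluorinated benzene ring in the 2-fluorophenyl member. Each left-hand side is an open chain with formal charges. N5 carries the plus charge and a methyl group and is double-bonded to the methylene carbon C1. C3, bonded to N5, carries the minus charge and a vinyl group, with C9 double-bonded to C8. Each right-hand side is neutral and holds a five-membered ring. The ring runs N5, C1, C8, C9, C3 and back to N5. For both members the new bond is C1-C8, which closes that ring. No bonded pair of atoms comes apart. N5-C1 drops to a single bond, C9-C8 drops to a single bond, and C3-C9 rises to a double bond. The changed group sits on C3 on both sides, directly on an atom whose bond to C9 changes. C3 itself is two bonds from C1 and two from C8. Within the group, the fluorine stands on the ring carbon next to the one bonded to C3; the pyridine nitrogen stands opposite the carbon bonded to C3.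

Either member's reaction energy is a difference between the reactant and the product, each at its lowest located minimum: right-hand side less left-hand side; the same structures, those optimised in the gas phase, are used in both media; lower means more negative or less positive, and a lower member is named only where the two differ by more than 1.0 kcal/mol; neither the kind of energy nor the level changes: each number is an electronic reaction energy at B3LYP-D3(BJ)/def2-SVP.

Taken in the gas phase, the reaction energy is -37.7 kcal/mol in the 4-pyridyl member's case and -36.6 kcal/mol in the 2-fluorophenyl member's; the two differ by 1.1 kcal/mol, with the 4-pyridyl member the lower.

The 4-pyridyl member's reaction energy in a conductor-like polarizable continuum model of toluene amounts to -36.6 kcal/mol, the 2-fluorophenyl member's to -36.1 kcal/mol, 0.5 kcal/mol from each other: no lower member is named.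

The difference, the 2-fluorophenyl member's reaction energy less the 4-pyridyl member's, is what a formal exchange would cost or give: the 2-fluorophenyl member's reaction forwards together with the 4-pyridyl member's backwards.

Putting the conductor-like model of toluene in place of the gas phase shifts the 4-pyridyl member's reaction energy by +1.1 kcal/mol and the 2-fluorophenyl member's by +0.5 kcal/mol; with its sign, the difference is +1.1 kcal/mol before and +0.5 kcal/mol after the change, 0.6 kcal/mol apart.

From 112 reactions of this class 154 pairs were formed and counted: the median sizes are 0.8 kcal/mol for the shift of a reaction energy and 0.4 kcal/mol for the change of a difference; in eight pairs out of ten the change stays at 0.7 kcal/mol or less; for the 132 pairs that can be ranked in the gas phase, the ranking in the conductor-like model of toluene is the same in 125, reversed in none and too close to call in 7; this pair is one of the pairs counted for the class.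

For a pair of the class that was not counted, the difference in the gas phase serves as the estimate in the conductor-like model of toluene, to within 0.7 kcal/mol eight times out of ten; of the 132 ranked pairs the ranking survives in 125; a difference changes by 0.4 kcal/mol in the median, a reaction energy on its own shifts by 0.8 kcal/mol: at least twice as much; agreement between the two settings is counted; the accuracy of the continuum model is a separate matter.

This pair: a change of 0.6 kcal/mol in the difference, within the 0.7 kcal/mol that covers eight pairs in ten; the ranking that can be given in the gas phase, with the 4-pyridyl member lower, is too close to call in the conductor-like model of toluene.

How often such an estimate holds was counted on some computed cases of the class; for further cases it may hold less often.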